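`COc1ccccc1[C:1]1=[C:8](C#N)[C@H:2]2O[C@@H:3]1[CH:6]=[CH:7]2`

C1 carries a methoxyphenyl group and C8 a cyano group, and these two carbons share the substituted double bond of the bicycle `COc1ccccc1[C:1]1=[C:8](C#N)[C@H:2]2O[C@@H:3]1[CH:6]=[CH:7]2`. The step as drawn is `COc1ccccc1[C:1]1=[C:8](C#N)[C@H:2]2O[C@@H:3]1[CH:6]=[CH:7]2>>COc1ccccc1[C:1]#[C:8]C#N.o1[cH:2][cH:7][cH:6][cH:3]1`. As drawn, from left to right, this step is a retro-Diels-Alder loss of an alkyne from a 7-oxanorbornadiene to a furan. The methoxy group sits on the benzene ring at the position next to the ring carbon bonded to C1. Neither C1 nor C8 has a hydrogen. C8 is bonded to C2, and C1 is bonded to C3. C2 and C3 are the bridgeheads: each has one hydrogen, each is a stereocentre as drawn, and an oxygen bridge links them. A further link between them runs through the unsubstituted double bond: C7 is bonded to C2, C6 is bonded to C3, and each of these two alkene carbons has one hydrogen. The product side has two separate molecules. Two bonds break, C2-C8 and C3-C1, and no new bond joins atoms that were unconnected in the reactant. The alkyne `COc1ccccc1[C:1]#[C:8]C#N` contains C1 and C8, with the aryl group at one end and the cyano group at the other, and C1-C8 rises to a triple bond. The furan `[cH:6]1[cH:7][cH:2]o[cH:3]1` is a ring of one oxygen and four carbons, each carbon with one hydrogen. Drawn with alternating bonds, C2-C7 rises to a double bond, C6-C3 rises to a double bond, and C7-C6 drops to a single bond. Neither C2 nor C3 is a stereocentre in the furan. Both levels are run on one set of geometries, from B3LYP-D3(BJ)/def2-SVP; all energies are electronic energies in the gas phase; a reaction energy is the difference between the separate, relaxed molecules of the two sides. This step's reaction energy is 12.6 kcal/mol at M06-2X/def2-TZVP and 18.0 kcal/mol at ωB97M-V/def2-TZVP; the shift is +5.4 kcal/mol. Among the 242 steps counted for this class, the same change of level shifts the reaction energy by +4.5 kcal/mol in the median, by +3.7 kcal/mol to +5.5 kcal/mol in eight of ten; this step is among those counted and lies inside that span. For a further step in this class, its reaction energy at M06-2X/def2-TZVP plus 4.5 kcal/mol stands for the one at ωB97M-V/def2-TZVP, give or take 1.0 kcal/mol, as far as that span reaches from the median; the margin tells how well the one level can stand in for the other in this class, not how accurate either is. Applied to this step, the rule turns 12.6 kcal/mol into 17.1 kcal/mol (plus 4.5 kcal/mol); the value computed at ωB97M-V/def2-TZVP is 18.0 kcal/mol, 0.9 kcal/mol away, inside the margin.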